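The forecaster's first thought on seeing `C1[C@@H]2[C@H]1[O:3][CH2:7][O:5]2` was that both hydrogens would have to come off the same carbon. That carbon is C7, the methylene carbon that sits between the two ring oxygens O3 and O5. In the drawn reaction, `C1[C@@H]2[C@H]1[O:3][CH2:7][O:5]2>>C1[C@@H]2[C@H]1[O+:3]=[C-:7][O:5]2.[H][H]`, C7-H7a breaks, C7-H7b breaks, and H7a-H7b forms. What remains of the ring is `[C-:7]1=[O+:3][C@H]2C[C@H]2[O:5]1`, drawn with a formal negative charge on C7 and a formal positive charge on O3. The reacting atoms C7, H7a and H7b make up a ring of three atoms at the transition state.

The forecaster reasoned that two bonds from carbon to hydrogen would be given up for one bond between the hydrogens. It expected the two oxygens to feed lone-pair density into the bare carbon and to steady the product that way. Even so, the forecaster thought the product side would sit high above the reactant. It also expected the back reaction to cost something of its own. The forecaster argued that a carbon steadied in this way should be reluctant to take the hydrogen molecule back in. Stacking the one cost on the other is how the forecaster reasoned toward its barrier. The fused three-membered carbon ring was thought to change the figure hardly at all.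

On geometry, the forecaster pictured a lopsided arrangement, with one hydrogen expected to be far out from C7 and the other expected to stay closer and swing toward its partner. It could not say which named hydrogen would play which part. The forecaster assumed C7-H7b would be one of the strongly stretched bonds, and it guessed a length between the two extremes it had in mind. The forecaster reasoned that so costly a step should have a transition state that looks like the products. It therefore expected H7a-H7b to be only a little stretched beyond its final length, and it judged the transition state to be late.

The data set of Grambow, Pattanaik and Green reports no path followed down from this saddle point; it checked that the motion of the imaginary mode fits the bonds that change. The saddle point and the energies at ωB97X-D3/def2-TZVP are the set's: electronic energies in the gas phase, each side as the set optimised it, the molecules of a side together as one complex. Ours, at B3LYP-D3(BJ)/def2-SVP on the set's geometries, are the bond orders (Wiberg, IAO basis), the IAO charges and any energy named at that level.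

Take the new bond between the hydrogens to begin with. The optimised saddle point has H7a-H7b at 1.06 Å at the transition state, set against H7a-H7b at 0.75 Å in the products' complex. On this distance, the blind forecast of 0.95 Å for H7a-H7b at the transition state came out 0.11 Å too short, which counts as a hit.

Next come the two bonds from C7 to hydrogen. The reactant shows C7-H7b at 1.09 Å in the reactant and C7-H7a at 1.10 Å. At the saddle point the two differ: C7-H7b at the transition state, 1.17 Å, is shorter than C7-H7a, 1.69 Å. For the bond to H7b, the blind forecast of 1.60 Å for C7-H7b at the transition state came out 0.43 Å too long.

The charges tell which kind of hydrogen each one is. H7a carries a charge of 0.10 e on H7a in the reactant and a charge of -0.12 e on H7a at the transition state. H7b carries a charge of 0.15 e on H7b in the reactant and a charge of 0.20 e on H7b at the transition state. The two bonds from C7 to oxygen show an O3-C7 bond order of 1.12 and a C7-O5 bond order of 1.12.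

Now the energies. The step has a reaction energy that comes to 48.8 kcal/mol. The way back has a 36.7 kcal/mol reverse barrier above the products' complex. In the forward direction the calculation finds a barrier above the reactant that comes to 85.5 kcal/mol. The blind forecast of 91.0 kcal/mol for the barrier came out 5.5 kcal/mol too high.

What is left is how far the three bonds have come in bond order. Bond by bond, H7a-H7b stands at 25% of its change in bond order at the transition state, C7-H7a stands at 39% of its change in bond order, and C7-H7b stands at 29% of its change in bond order. On average the three forming and breaking bonds stand at 31% of their change in bond order. As to where the saddle point lies, the blind forecast that the transition state would be late does not hold: this is an early transition state.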